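Student: when somebody quotes "the barrier" of this cycloaddition, which number do they mean?

Begin with the bonds. The chlorinated diene `Cl[C:5]([CH:2]=[CH2:4])=[CH2:8]` meets the cyclic imide `O=C1NC(=O)[CH:3]=[CH:9]1`, and two new bonds close a ring: C4-C9 forms and C8-C3 forms. In the drawn product `O=C1NC(=O)[C@@H:3]2[CH2:8][C:5](Cl)=[CH:2][CH2:4][C@H:9]12` C2-C5 rises to a double bond. C4-C2 drops to a single bond, C5-C8 drops to a single bond, and C9-C3 drops to a single bond. At the saddle point the reacting atoms form a ring of six atoms, and its shape is exo. One saddle point, then. How high does it stand, and how does the answer depend on what kind of energy is counted and how it is evaluated?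

A convention comes before any number: the level is ωB97M-V/def2-TZVP//B3LYP-D3(BJ)/def2-SVP in the gas phase and the energies are given in electronic energy, unless something else is named; a barrier is counted from the separated molecules. On these terms the calculation finds a barrier in electronic energy above the separated molecules at ωB97M-V/def2-TZVP//B3LYP-D3(BJ)/def2-SVP in the gas phase that comes to 15.2 kcal/mol.

Now walk through the kinds of energy. With the vibrations' ground level included, the same saddle point has a barrier in electronic energy with zero-point energy above the separated molecules at ωB97M-V/def2-TZVP//B3LYP-D3(BJ)/def2-SVP in the gas phase that comes to 16.7 kcal/mol. The enthalpy of activation is the difference in heat content, thermal terms included, between the transition state and the starting molecules. Here it appears as a barrier in enthalpy above the separated molecules at ωB97M-V/def2-TZVP//B3LYP-D3(BJ)/def2-SVP in the gas phase that comes to 16.1 kcal/mol. What does the step to free energy do? As computed, going from electronic energy to free energy (harmonic, 1 atm) at B3LYP-D3(BJ)/def2-SVP in the gas phase raises the barrier, counted from the separated molecules, by 14.2 kcal/mol. The resulting quantity is a barrier in free energy (harmonic, 1 atm) above the separated molecules at ωB97M-V/def2-TZVP//B3LYP-D3(BJ)/def2-SVP in the gas phase that comes to 29.4 kcal/mol. Treat the soft vibrations differently and you read a barrier in free energy (low modes after Grimme, 1 atm) above the separated molecules at ωB97M-V/def2-TZVP//B3LYP-D3(BJ)/def2-SVP in the gas phase that comes to 29.9 kcal/mol. Change the standard state and you read a barrier in free energy (harmonic, 1 M) above the separated molecules at ωB97M-V/def2-TZVP//B3LYP-D3(BJ)/def2-SVP in the gas phase that comes to 27.5 kcal/mol. With both changes made, the result is a barrier in free energy (low modes after Grimme, 1 M) above the separated molecules at ωB97M-V/def2-TZVP//B3LYP-D3(BJ)/def2-SVP in the gas phase that comes to 28.0 kcal/mol.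

Next, keep the geometries and change the level of theory. Side by side, the barrier in electronic energy above the separated molecules in the gas phase, always with the saddle point and the minima on both sides as optimised at B3LYP-D3(BJ)/def2-SVP, comes to 8.9 kcal/mol at B3LYP-D3(BJ)/def2-SVP, 17.7 kcal/mol at B3LYP/6-31G(d), 11.8 kcal/mol at B3LYP-D3(BJ)/def2-TZVP, 7.3 kcal/mol at PBE0-D3(BJ)/def2-SVP and 15.2 kcal/mol at ωB97M-V/def2-TZVP. Against the geometry's own level, in electronic energy in the gas phase, the change from B3LYP-D3(BJ)/def2-SVP to B3LYP/6-31G(d)//B3LYP-D3(BJ)/def2-SVP raises the barrier, counted from the separated molecules, by 8.8 kcal/mol. With the other basis, in electronic energy in the gas phase, the change from B3LYP-D3(BJ)/def2-SVP to B3LYP-D3(BJ)/def2-TZVP//B3LYP-D3(BJ)/def2-SVP raises the barrier, counted from the separated molecules, by 2.9 kcal/mol. With the other functional, in electronic energy in the gas phase, the change from B3LYP-D3(BJ)/def2-SVP to PBE0-D3(BJ)/def2-SVP//B3LYP-D3(BJ)/def2-SVP lowers the barrier, counted from the separated molecules, by 1.6 kcal/mol.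

What does a surrounding medium do? For the one solvent, going from the gas phase to a conductor-like polarizable continuum model of toluene at B3LYP-D3(BJ)/def2-SVP, in electronic energy, moves the barrier, counted from the separated molecules, by 0.0 kcal/mol, which counts as about the same, and going from the gas phase to the SMD (solvation model based on density) continuum model of toluene at B3LYP-D3(BJ)/def2-SVP, in electronic energy, moves the barrier, counted from the separated molecules, by 0.2 kcal/mol, which counts as about the same. For the other solvent, going from the gas phase to a conductor-like polarizable continuum model of acetonitrile at B3LYP-D3(BJ)/def2-SVP, in electronic energy, moves the barrier, counted from the separated molecules, by 0.0 kcal/mol, which counts as about the same, and going from the gas phase to the SMD (solvation model based on density) continuum model of acetonitrile at B3LYP-D3(BJ)/def2-SVP, in electronic energy, moves the barrier, counted from the separated molecules, by 0.4 kcal/mol, which counts as about the same.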